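Let us start with what the forecaster had in front of it: the structures, the bonds that change, the level, the medium and the question. What it could not see is any number from the calculation. So we put the same drawing on our board: `COC(=O)[C:6]1=[C:5](C(C)C)[O:4][C:7](=[O:3])[C:1]1=[O:2]>>COC(=O)[C:6]([C:5](C(C)C)=[O:4])=[C:1]=[O:2].[C-:7]#[O+:3]`. The step drawn here, read from left to right, is a loss of carbon monoxide from a furan-2,3-dione to an alpha-oxoketene.

We walk round the ring on the left. It has five atoms: C1, C6, C5, O4 and C7. C1 carries O2 and C7 carries O3, both as carbonyl oxygens. C6 bears the ester group, C5 bears the isopropyl group, and these two carbons share the ring's double bond. On the right the ring is gone, and C7 departs with O3 as carbon monoxide. Two bonds break, O4-C7 and C7-C1, and both of them end at C7. O4-C5 rises to a double bond, C1-C6 rises to a double bond, C7-O3 rises to a triple bond, and C6-C5 drops to a single bond. C1 ends as the ketene carbon between C6 and O2, while O4 ends as the ketone oxygen on C5.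

From here on we follow the forecaster's thinking. The forecaster expected O4-C7 to stretch readily, with O4 becoming a ketone oxygen on C5. It reasoned that C7-C1 would stretch less, because C1 would become a proper ketene carbon only once the ring oxygen had left. The forecaster pictured a transition state roughly midway along the path. The forecaster argued that the ester group and the ketone would stabilise the growing ketene. That conjugation should lower the barrier. The departing carbonyl piece should need little reorganisation, and the loss of so stable a small molecule should help further. The forecaster concluded with a figure for the barrier and a distance for each breaking bond.

Now we turn to the calculation and take one item at a time. Before any energy goes on the board, we fix the convention: unless something else is named, an energy here is an electronic energy at ωB97M-V/def2-TZVP on geometries from B3LYP-D3(BJ)/def2-SVP in the gas phase, and a barrier is counted from the minimum at the reactant end of the path. How high is the climb? The calculation gives a barrier of 28.2 kcal/mol in electronic energy above the minimum at the reactant end of the path at ωB97M-V/def2-TZVP//B3LYP-D3(BJ)/def2-SVP in the gas phase. The blind forecast of 32.0 kcal/mol for the barrier in electronic energy above the minimum at the reactant end of the path at ωB97M-V/def2-TZVP//B3LYP-D3(BJ)/def2-SVP in the gas phase came out 3.8 kcal/mol too high. For the step as a whole we write down a reaction energy of 9.7 kcal/mol in electronic energy between the minima at the two ends of the path at ωB97M-V/def2-TZVP//B3LYP-D3(BJ)/def2-SVP in the gas phase.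

Next we look at the saddle point itself. It has a single imaginary frequency of 197i cm-1, and of the stretching of the two breaking bonds in the imaginary mode, O4-C7 makes up 35%. How long are the two ring bonds at C7 there? For the bond to the ring oxygen, the optimised structures have an O4-C7 distance of 1.40 Å at the reactant end of the path and an O4-C7 distance of 2.09 Å at the transition state. The forecast of 1.98 Å for O4-C7 came out 0.11 Å too short, which counts as a hit. The carbon-carbon bond comes next, with a C7-C1 distance of 1.56 Å at the reactant end of the path and a C7-C1 distance of 2.17 Å at the transition state. The forecast of 1.68 Å for C7-C1 came out 0.49 Å too short.

Lengths alone leave us asking how far each bond has come. Bond orders are Wiberg bond orders in the IAO basis and charges are IAO charges, at B3LYP-D3(BJ)/def2-SVP. The two breaking bonds have O4-C7 with a bond order of 0.23 at the transition state and C7-C1 with a bond order of 0.30. Along the chain that stays behind, the saddle point has O4-C5 with a bond order of 1.66, C1-C6 with a bond order of 1.38 and C6-C5 with a bond order of 1.11. At the two outer carbonyl ends we write C7-O3 with a bond order of 2.41 and C1-O2 with a bond order of 2.03.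

We can set the charges beside these, each atom in its pair. At the departing carbon the pair is 0.47 e on C7 at the reactant end of the path and 0.24 e on C7 at the transition state. For the ketene carbon we note 0.30 e on C1 at the reactant end of the path and 0.46 e on C1 at the transition state. The ring oxygen has -0.30 e on O4 at the reactant end of the path and -0.39 e on O4 at the transition state.

One question remains on the board: where on the path does the saddle point stand? O4-C7 stands at 77% of its change in bond order, and C7-C1 stands at 66% of its change in bond order. On average the two breaking bonds stand at 72% of their change in bond order. The blind forecast that the transition state would be central does not hold: the transition state is late.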